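`C[N:6](C)[C:2](O)(O)[CH:3]=[CH2:4]`

The ring of atoms in which the bonds change holds four atoms at the saddle point, C2, C4, C3 and N6, and the reaction as drawn is `C[N:6](C)[C:2](O)(O)[CH:3]=[CH2:4]>>C[N:6](C)[C@@H:3]1[CH2:4][C:2]1(O)O`. The steps classed with this one are steps that start from one molecule, taken from two public data sets and computed anew; they share one pattern of bonds with it: a carbon-carbon bond forms, a carbon-nitrogen bond forms, a carbon-nitrogen bond breaks and a carbon-carbon double bond becomes a single bond. Of a structure only the changing bonds, and which of them have an atom in common, decide on membership; 10 non-hydrogen atoms is the largest member's size.

Which molecule starts the step? It is `[CH2:4]=[CH:3][C:2](O)(O)[N:6](C)C`, an open chain with one saturated carbon, C2, that carries two hydroxyl groups, the dimethylamino group through N6, and the alkene carbon C3. C3 bears one hydrogen and is double-bonded to C4, a methylene end. N6 bears two methyl groups besides its bond to C2.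

Which bonds change at these atoms? C2-N6 breaks and N6-C3 forms, and the dimethylamino group changes its carbon, from C2 to C3. C2-C4 forms as a new bond between the two ends of the carbon chain, and C3-C4 drops to a single bond.

What is new in the product? The product `C[N:6](C)[C@@H:3]1[CH2:4][C:2]1(O)O` has a three-membered carbon ring of C2, C3 and C4. C2 bears the two hydroxyl groups, C4 two hydrogens, and C3 the dimethylamino group and one hydrogen; with four different substituents, C3 is drawn with one fixed configuration.

B3LYP-D3(BJ)/def2-SVP, gas phase, for energies, geometries and harmonic frequencies alike; in this class one molecule passes through the saddle point, and both barriers count from the minimum at the reactant end of the path. The zero-point energy is the vibrational energy left at absolute zero; the saddle point's share less the starting point's is added to the electronic barrier. With zero-point energy the barrier of this step reads 78.8 kcal/mol, in electronic energy 82.8 kcal/mol: they differ by the correction, -4.0 kcal/mol. Four in five of 180 counted steps of the class show a correction from -3.8 kcal/mol to -1.2 kcal/mol, median -2.0 kcal/mol; this step's correction lies under that range. For a further step of the class: its electronic barrier less 2.0 kcal/mol, margin 1.8 kcal/mol: enough in at least four of five counted steps. Here: 80.8 kcal/mol with the median correction, 78.8 kcal/mol by the calculation: 2.0 kcal/mol apart, outside the margin.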